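`CC[N:2]=[N+:6]=[N-:3].CCS(=O)(=O)[C:7]#[N:1]`

An ethyl group sits on N2 of the azide `CC[N:2]=[N+:6]=[N-:3]`, and an ethylsulfonyl group sits on C7 of the nitrile `CCS(=O)(=O)[C:7]#[N:1]`. What do the two molecules give as drawn? The drawing ends in `CCS(=O)(=O)[c:7]1[n:2](CC)[n:6][n:3][n:1]1`.

The step drawn here, read from left to right, is a 1,3-dipolar cycloaddition of an organic azide to a cyano group.

What is each molecule? The azide is a chain of three nitrogens: N2 bears the ethyl group, N6 in the middle carries a formal positive charge, and N3 at the open end carries a formal negative charge. In the nitrile, C7 is triply bonded to N1, and N1 bears no further group. The sulfur on C7 holds two oxygens and a second ethyl group.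

Which bonds change? N2-C7 forms, joining the nitrogen with the ethyl group to the carbon with the sulfonyl group. N3-N1 forms between the open end of the azide and the cyano nitrogen. C7-N1, drawn triple in the nitrile, is drawn as a ring bond in the product.

What is the product? It is a tetrazole, a five-membered ring of one carbon and four nitrogens, with no formal charge as drawn. The ethyl group and the ethylsulfonyl group stand on adjacent ring atoms.

Each barrier stands above the separated molecules; all barriers rest on electronic energies from B3LYP-D3(BJ)/def2-SVP; the geometries are those optimised in the gas phase, and a solvent model enters by single-point energies on them.

This step's barrier stands at 6.5 kcal/mol in a conductor-like polarizable continuum model of acetonitrile and at 4.8 kcal/mol in the SMD (solvation model based on density) continuum model of acetonitrile: a change of -1.7 kcal/mol.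

Across the 31 steps counted in this class, the median shift of the barrier is -1.6 kcal/mol; eight of ten lie between -1.9 kcal/mol and -1.2 kcal/mol; this step, itself counted, lies within that span.

When a further step of the class is taken up, its barrier in the conductor-like model of acetonitrile less 1.6 kcal/mol stands for the one in the SMD model of acetonitrile; the margin on that is 0.4 kcal/mol, the farthest that the span runs from its median; the margin is as wide as the shift scatters in the class and says nothing of a model's accuracy.

This step's barrier by the rule is 6.5 kcal/mol less 1.6 kcal/mol, which is 4.9 kcal/mol, while the SMD model of acetonitrile gives 4.8 kcal/mol; the gap, 0.1 kcal/mol, lies inside the margin; the barrier in the conductor-like model of acetonitrile, left as it is, lies 1.7 kcal/mol from the value computed in the SMD model of acetonitrile. On the same geometries the more reliable ωB97M-V/def2-TZVP puts this step's gas-phase barrier 9.1 kcal/mol higher than B3LYP-D3(BJ)/def2-SVP does.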